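The question: how high is the barrier for the addition of the ketene `C[C:9](=[C:5]=O)C(C)C` to the aldehyde `[O:4]=[CH:3]C(F)(F)F`, and what number does the same saddle point give at other levels of theory?

C9 carries a methyl group and an isopropyl group and is doubly bonded to C5, which also holds the ketene oxygen. C3 carries the trifluoromethyl group and one hydrogen and is doubly bonded to O4. In the product `CC(C)[C@:9]1(C)[C:5](=O)[O:4][C@H:3]1C(F)(F)F`, C9-C3 and C5-O4 are new bonds, so C9, C5, O4 and C3 make up a four-membered ring. C9-C5 drops to a single bond, and C3-O4 drops to a single bond.

The saddle point and the minima on both sides were optimised at B3LYP-D3(BJ)/def2-SVP, and every other level here is a single point on those geometries. How high is the step at the geometry's own level? The level is B3LYP-D3(BJ)/def2-SVP in the gas phase and the energies are given in electronic energy, unless something else is named; a barrier is counted from the separated molecules. The calculation places the saddle point at a barrier of 16.3 kcal/mol in electronic energy above the separated molecules at B3LYP-D3(BJ)/def2-SVP in the gas phase. For the step as a whole it finds a -42.4 kcal/mol reaction energy in electronic energy between the separate, relaxed molecules of the two sides at B3LYP-D3(BJ)/def2-SVP in the gas phase.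

Which numbers belong to B3LYP/6-31G(d)? On those geometries the calculation returns a barrier of 22.7 kcal/mol in electronic energy above the separated molecules at B3LYP/6-31G(d)//B3LYP-D3(BJ)/def2-SVP in the gas phase. The step as a whole comes with a -35.4 kcal/mol reaction energy in electronic energy between the separate, relaxed molecules of the two sides at B3LYP/6-31G(d)//B3LYP-D3(BJ)/def2-SVP in the gas phase. Set against B3LYP-D3(BJ)/def2-SVP, B3LYP/6-31G(d)//B3LYP-D3(BJ)/def2-SVP raises the barrier, counted from the separated molecules, by 6.3 kcal/mol, both in electronic energy in the gas phase.

The next level shares that basis set and carries another functional. Here the saddle point stands at a barrier of 16.0 kcal/mol in electronic energy above the separated molecules at M06-2X/6-31G(d)//B3LYP-D3(BJ)/def2-SVP in the gas phase. The two sides are separated by a -47.4 kcal/mol reaction energy in electronic energy between the separate, relaxed molecules of the two sides at M06-2X/6-31G(d)//B3LYP-D3(BJ)/def2-SVP in the gas phase. Set against B3LYP-D3(BJ)/def2-SVP, M06-2X/6-31G(d)//B3LYP-D3(BJ)/def2-SVP moves the barrier, counted from the separated molecules, by 0.4 kcal/mol, which counts as about the same, both in electronic energy in the gas phase.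

Now comes B3LYP-D3(BJ)/def2-TZVP, the functional of the geometry's own level on another basis set. On the same geometries the calculation yields a barrier of 20.8 kcal/mol in electronic energy above the separated molecules at B3LYP-D3(BJ)/def2-TZVP//B3LYP-D3(BJ)/def2-SVP in the gas phase. The step as a whole has a -33.8 kcal/mol reaction energy in electronic energy between the separate, relaxed molecules of the two sides at B3LYP-D3(BJ)/def2-TZVP//B3LYP-D3(BJ)/def2-SVP in the gas phase. Set against B3LYP-D3(BJ)/def2-SVP, B3LYP-D3(BJ)/def2-TZVP//B3LYP-D3(BJ)/def2-SVP raises the barrier, counted from the separated molecules, by 4.4 kcal/mol, both in electronic energy in the gas phase.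

The next level uses that basis set too. The saddle point stands at a barrier of 18.5 kcal/mol in electronic energy above the separated molecules at ωB97M-V/def2-TZVP//B3LYP-D3(BJ)/def2-SVP in the gas phase. For the whole step the calculation has a -42.2 kcal/mol reaction energy in electronic energy between the separate, relaxed molecules of the two sides at ωB97M-V/def2-TZVP//B3LYP-D3(BJ)/def2-SVP in the gas phase. Set against B3LYP-D3(BJ)/def2-SVP, ωB97M-V/def2-TZVP//B3LYP-D3(BJ)/def2-SVP raises the barrier, counted from the separated molecules, by 2.1 kcal/mol, both in electronic energy in the gas phase.

One level remains. On those geometries it returns a barrier of 19.4 kcal/mol in electronic energy above the separated molecules at ωB97X-D/6-311+G(d,p)//B3LYP-D3(BJ)/def2-SVP in the gas phase. The step as a whole comes with a -42.0 kcal/mol reaction energy in electronic energy between the separate, relaxed molecules of the two sides at ωB97X-D/6-311+G(d,p)//B3LYP-D3(BJ)/def2-SVP in the gas phase. Set against B3LYP-D3(BJ)/def2-SVP, ωB97X-D/6-311+G(d,p)//B3LYP-D3(BJ)/def2-SVP raises the barrier, counted from the separated molecules, by 3.0 kcal/mol, both in electronic energy in the gas phase.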